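The question asks how high the barrier of the step `N[N:4]([C:9](=O)[OH:6])[CH:2]=[CH2:1]>>O=[C:9]=[O:6].N/[N:4]=[CH:2]\[CH3:1]` is, and by how much that number differs from one level of theory to another.

The bonds to be made and broken are these: C1-H6 forms, while O6-H6 and N4-C9 break. In `[CH2:1]=[CH:2][N:4](N)[C:9](=O)[OH:6]`, N4 carries three groups: an amino group, the carboxyl group through C9, and the vinyl group through C2. H6 is attached to O6 of the carboxyl group, and C1 is the terminal carbon of the vinyl group, so H6 has to pass from oxygen to carbon. Three further bonds change their order: C9-O6 rises to a double bond, N4-C2 rises to a double bond, and C2-C1 drops to a single bond. The carboxyl group departs as `O=[C:9]=[O:6]`. What stays behind is `[CH3:1]/[CH:2]=[N:4]\N`, in which C1 has become a methyl group. At the saddle point the reacting atoms form a ring of six atoms: H6, O6, C9, N4, C2 and C1.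

The saddle point and the minima on both sides of it were optimised at B3LYP-D3(BJ)/def2-SVP in the gas phase. Every other level named below is a single point on those structures. How high is the barrier at the level of the optimisation? What does each of the other levels give? And by how much does each of them differ from the level of the optimisation?

As a convention, barriers are counted from the minimum at the reactant end of the path; unless something else is named they are given in electronic energy, in the gas phase, at B3LYP-D3(BJ)/def2-SVP. The step carries a 45.8 kcal/mol barrier in electronic energy above the minimum at the reactant end of the path at B3LYP-D3(BJ)/def2-SVP in the gas phase. Next comes a 46.7 kcal/mol barrier in electronic energy above the minimum at the reactant end of the path at B3LYP/def2-SVP//B3LYP-D3(BJ)/def2-SVP in the gas phase. These first two levels share a basis set. Two levels remain, and they share a basis set of their own. One of them gives a 48.5 kcal/mol barrier in electronic energy above the minimum at the reactant end of the path at M06-2X/def2-TZVP//B3LYP-D3(BJ)/def2-SVP in the gas phase. The other gives a 47.3 kcal/mol barrier in electronic energy above the minimum at the reactant end of the path at ωB97M-V/def2-TZVP//B3LYP-D3(BJ)/def2-SVP in the gas phase.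

Now the energy between the two ends of the path, in the same order of levels. The step starts with a -15.3 kcal/mol reaction energy in electronic energy between the minima at the two ends of the path at B3LYP-D3(BJ)/def2-SVP in the gas phase. Then comes a -16.2 kcal/mol reaction energy in electronic energy between the minima at the two ends of the path at B3LYP/def2-SVP//B3LYP-D3(BJ)/def2-SVP in the gas phase. The third entry is a -14.6 kcal/mol reaction energy in electronic energy between the minima at the two ends of the path at M06-2X/def2-TZVP//B3LYP-D3(BJ)/def2-SVP in the gas phase. The fourth is a -16.4 kcal/mol reaction energy in electronic energy between the minima at the two ends of the path at ωB97M-V/def2-TZVP//B3LYP-D3(BJ)/def2-SVP in the gas phase.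

That leaves the shifts of the barrier, level by level, again in the same order. In electronic energy in the gas phase, the change from B3LYP-D3(BJ)/def2-SVP to B3LYP/def2-SVP//B3LYP-D3(BJ)/def2-SVP moves the barrier, counted from the minimum at the reactant end of the path, by 0.9 kcal/mol, which counts as about the same. For the next level, in electronic energy in the gas phase, the change from B3LYP-D3(BJ)/def2-SVP to M06-2X/def2-TZVP//B3LYP-D3(BJ)/def2-SVP raises the barrier, counted from the minimum at the reactant end of the path, by 2.6 kcal/mol. For the remaining one, in electronic energy in the gas phase, the change from B3LYP-D3(BJ)/def2-SVP to ωB97M-V/def2-TZVP//B3LYP-D3(BJ)/def2-SVP raises the barrier, counted from the minimum at the reactant end of the path, by 1.5 kcal/mol.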